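For the step `CC[C@:4](C1CC1)([C:6](=[O:5])[O-:2])[N+:7](=[O:9])[O-:3]>>CC[C:4](C1CC1)=[N+:7]([O-:9])[O-:3].[C:6](=[O:5])=[O:2]`, how long is the breaking bond at the transition state, where does that transition state sit along the path, and how high is the barrier?

The forecaster thought of the nitro group on C4 before anything else. It reasoned that the electron pair of the breaking bond should stay on C4 and pass into that group. The forecaster judged the nitro group to be a very strong electron sink. It argued that the negative charge growing at C4 would spread onto the two nitro oxygens as the bond stretched. The product was expected to hold that charge across the nitro group and not as a bare carbanion. The forecaster concluded that this should make the step considerably easier than the same loss next to a plain alkyl carbon. It judged that the barrier should suit a reaction running at mild temperatures. For the transition state, the forecaster expected the breaking bond to be stretched beyond a normal single bond. The carboxylate should already bend toward linearity. The nitro group should be partly planarised with C4 and still short of full conjugation. The forecaster concluded that the structure should sit between reactant and product. It judged the transition state central.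

The step drawn here, read from left to right, is a loss of carbon dioxide from a nitroacetate anion.

The drawing comes first. In the reactant, C4 bears four groups: an ethyl chain, a cyclopropyl ring of three carbons, the carboxylate carbon C6 and the nitro nitrogen N7. C6 carries O5 and the negatively charged O2, while N7 carries O9 and O3. On the product side, carbon dioxide stands apart, so C6-C4 breaks and O2-C6 rises to a double bond. At the other end of the molecule, C4-N7 rises to a double bond and N7-O9 drops to a single bond. The drawn organic product has one net negative charge, like the reactant, and the carbon dioxide is neutral.

The path runs in one stage.

The length of the breaking bond is the next question. The optimised structures have C6-C4 at 1.58 Å at the reactant end of the path and C6-C4 at 2.25 Å at the transition state. The forecast of 2.15 Å for C6-C4 turned out 0.10 Å too short, which counts as a hit.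

How far have the bonds come at that saddle point? The charges are IAO charges and the bond orders are of Wiberg's kind, in the IAO basis, at B3LYP-D3(BJ)/ma-def2-SVP (with p functions on hydrogen). The breaking bond comes out with a bond order of 0.24 for C6-C4 at the transition state. Around the departing carbon, the calculation has a bond order of 1.77 for O2-C6 and a bond order of 1.78 for C6-O5. Around the nitrogen stand a bond order of 1.24 for C4-N7, a bond order of 1.27 for N7-O9 and a bond order of 1.25 for N7-O3. C6-C4 has made 72% of its change in bond order. The blind forecast that the transition state would be central does not hold: the transition state is late.

The charges on the two atoms of the breaking bond can be read in the same way. The departing carbon has C6 with a charge of 0.52 e at the reactant end of the path and C6 with a charge of 0.61 e at the transition state. At the other end of that bond, the calculation sets C4 with a charge of 0.03 e at the reactant end of the path beside C4 with a charge of -0.05 e at the transition state.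

Now the energies. Unless something else is named, an energy here is an electronic energy at ωB97M-V/def2-TZVP on geometries from B3LYP-D3(BJ)/ma-def2-SVP (with p functions on hydrogen) in a conductor-like polarizable continuum model of water and a barrier is counted from the reactant at its lowest located minimum; the geometries were optimised in that medium too. The step as a whole comes with a reaction energy that comes to 15.4 kcal/mol in electronic energy between the separate, relaxed molecules of the two sides at ωB97M-V/def2-TZVP//B3LYP-D3(BJ)/ma-def2-SVP (with p functions on hydrogen) in a conductor-like polarizable continuum model of water.

The effect of the medium on the barrier can be asked about three times, once for each continuum model. Going from the gas phase to a conductor-like polarizable continuum model of dichloromethane at B3LYP-D3(BJ)/ma-def2-SVP (with p functions on hydrogen), both on the geometries optimised in a conductor-like polarizable continuum model of water, in electronic energy, raises the barrier, counted from the reactant at its lowest located minimum, by 4.0 kcal/mol. Going from the gas phase to a conductor-like polarizable continuum model of acetonitrile at B3LYP-D3(BJ)/ma-def2-SVP (with p functions on hydrogen), both on the geometries optimised in a conductor-like polarizable continuum model of water, in electronic energy, raises the barrier, counted from the reactant at its lowest located minimum, by 4.4 kcal/mol. Going from the gas phase to a conductor-like polarizable continuum model of water at B3LYP-D3(BJ)/ma-def2-SVP (with p functions on hydrogen), both on the geometries optimised in a conductor-like polarizable continuum model of water, in electronic energy, raises the barrier, counted from the reactant at its lowest located minimum, by 4.5 kcal/mol.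

That leaves the height of the barrier across the levels. Keeping the structures of the saddle point and of the minima on both sides as B3LYP-D3(BJ)/ma-def2-SVP (with p functions on hydrogen) gave them, the barrier in electronic energy above the reactant at its lowest located minimum in a conductor-like polarizable continuum model of water is 15.3 kcal/mol at B3LYP-D3(BJ)/ma-def2-SVP (with p functions on hydrogen), 13.4 kcal/mol at B3LYP-D3(BJ)/def2-TZVP, 18.5 kcal/mol at M06-2X/def2-TZVP, 16.7 kcal/mol at PBE0-D3(BJ)/def2-TZVP and 20.6 kcal/mol at ωB97M-V/def2-TZVP. The blind forecast of 20.0 kcal/mol for the barrier in electronic energy above the reactant at its lowest located minimum at ωB97M-V/def2-TZVP//B3LYP-D3(BJ)/ma-def2-SVP (with p functions on hydrogen) in a conductor-like polarizable continuum model of water turned out 0.6 kcal/mol too low, which counts as a hit.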